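As drawn, the step is `[CH:1]#[N+:6][NH-:5].CC(=O)C1=CC(=O)[CH:7]=[CH:3]C1=O>>CC(=O)C1=CC(=O)[C@@H:7]2[CH:1]=[N:6][NH:5][C@@H:3]2C1=O`. The step drawn here, read from left to right, is a 1,3-dipolar cycloaddition of a nitrile imine to an alkene.

In the three-atom partner `[CH:1]#[N+:6][NH-:5]`, each end carries hydrogen as its one substituent: C1 bears one hydrogen and is triple-bonded to N6, and N5 bears one hydrogen and is singly bonded to N6. The formal charges sit on the two nitrogens, positive on N6 and negative on N5. The other partner, `CC(=O)C1=CC(=O)[CH:7]=[CH:3]C1=O`, is a quinone: a six-membered ring with two ring carbonyl groups and an acetyl group on a ring carbon. C7 and C3 are the two carbons of the ring double bond that carries the acetyl group on neither end, and each bears one hydrogen. Each also stands next to a ring carbonyl group. The carbonyl carbon beside C3 is bonded on its other side to the carbon with the acetyl group. The carbonyl carbon beside C7 is bonded on its other side to a ring carbon bearing hydrogen, and that carbon is double-bonded to the acetyl-bearing carbon.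

Two bonds form: C1-C7 links one end of the chain to the ring, and N5-C3 links the other end. In the same step C1-N6 drops to a double bond and C7-C3 drops to a single bond. The product `CC(=O)C1=CC(=O)[C@@H:7]2[CH:1]=[N:6][NH:5][C@@H:3]2C1=O` has a new five-membered ring of C1, N6, N5, C3 and C7, fused to the six-membered ring along C7-C3. In it C1 bears its hydrogen, N5 bears its hydrogen, and C3 and C7 are stereocentres with one hydrogen each. The acetyl group, both ring carbonyl groups and the other ring double bond stand as in the quinone.

On geometries from B3LYP-D3(BJ)/def2-SVP throughout: electronic energies in the gas phase, with barriers from the complex of the two partners. From the separated molecules this step's barrier at M06-2X/def2-TZVP reads 1.3 kcal/mol; they first bind to a complex 8.1 kcal/mol below them, and from that complex the barriers here are counted. This step's barrier is 9.4 kcal/mol at M06-2X/def2-TZVP and 8.1 kcal/mol at ωB97M-V/def2-TZVP: it moves by -1.3 kcal/mol. In its class, 285 steps computed alike, the same change comes to -1.0 kcal/mol in the median and to between -1.4 kcal/mol and -0.5 kcal/mol in eight of ten: this step lies inside that span. A next step of this class computed alike: its barrier at M06-2X/def2-TZVP plus the class's median, give or take 0.5 kcal/mol, is what to expect at ωB97M-V/def2-TZVP: it held in eight of ten or more of these steps. On this step itself 9.4 kcal/mol with the median added gives 8.4 kcal/mol, 0.3 kcal/mol from the 8.1 kcal/mol at ωB97M-V/def2-TZVP: within that allowance; without the median added the miss is 1.3 kcal/mol; this step is one of the 285 steps counted.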